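Which bonds have to be made and broken in `CO[C:8]1=[N:9][C@H:3](c2ccco2)[CH2:6]1>>CO[C:8](/[N:9]=[CH:3]/c1ccco1)=[CH2:6]`, and how high is the barrier of this step? The step drawn here, read from left to right, is a four-electron ring opening of a 1-azetine. C6-C3 breaks. C6-C8 rises to a double bond, N9-C3 rises to a double bond, and C8-N9 drops to a single bond. The drawn structures hold one bond that breaks and none that forms between atoms previously unbonded, and reactant and product are neutral isomers, with no atom entering or leaving.

The reactant is a ring of four atoms. C8 is joined to N9 by a double bond, while the links from N9 to C3, from C3 to C6 and from C6 to C8 are single bonds. C8 bears a methoxy group as its one substituent outside the ring. C3 bears one hydrogen and a furan ring, attached through the furan carbon next to the furan oxygen, and it is a stereocentre drawn with one configuration. C6 is a methylene group, and N9 carries nothing beyond its two ring bonds.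

What is new in the product is an open chain running from C6 through C8 and N9 to C3, with a double bond at each end of the chain. C6 is now a methylene end, and C3 is no longer a stereocentre. The N9-C3 double bond is drawn with C8 and the furan ring on opposite sides. The methoxy group and the furan ring stand outside the bonds that change.

Gas phase, electronic energies, barriers from the reactant at its lowest located minimum; the geometries come from B3LYP-D3(BJ)/def2-SVP. From B3LYP-D3(BJ)/def2-SVP to ωB97M-V/def2-TZVP this step's barrier goes from 27.4 kcal/mol to 33.5 kcal/mol: by +6.1 kcal/mol. That move has a median of +3.7 kcal/mol in its class (328 steps computed alike) and runs from +2.7 kcal/mol to +5.3 kcal/mol in eight of ten: this step lies over the upper end of that span. The barrier at B3LYP-D3(BJ)/def2-SVP with the class's median added came within 1.6 kcal/mol of the barrier at ωB97M-V/def2-TZVP in eight of ten or more of these steps: allow for as much on a next step of the class. This step's own sum, 31.1 kcal/mol, misses its barrier at ωB97M-V/def2-TZVP by 2.4 kcal/mol: more than the allowance.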